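The question: for the step below, which bonds change between which atoms, what barrier does it have in two kinds of calculation, and what is to be allowed for on a next step of its class? The groups at the reacting atoms can be read off the reaction as drawn, `C[C:3](/[CH:8]=[N:7]/c1ccc(-c2ccco2)cc1)=[N+:6]=[N-:2]>>C[c:3]1[cH:8][n:7](-c2ccc(-c3ccco3)cc2)[n:2][n:6]1`. As drawn, from left to right, this step is a ring closure of an alpha-diazoimine to a 1,2,3-triazole. C3 bears a methyl group and is bonded to C8 and to the diazo unit, in which N6 is the central nitrogen, with the formal positive charge, and N2 the terminal nitrogen, with the formal negative charge. C8 bears one hydrogen and is doubly bonded to N7. N7 is the imine nitrogen and bears a benzene ring; para to N7 that ring carries a furan ring, joined through the carbon next to the furan oxygen. The reacting atoms form a chain that runs from N2 through N6, C3 and C8 to N7, and the two ends of this chain, N2 and N7, are unbonded in the reactant. The benzene and furan rings are drawn alike on both sides of the reaction. N7-N2 forms and closes the chain. C8-C3 gains double-bond character, and N7-C8 drops to a single bond. The product `C[c:3]1[cH:8][n:7](-c2ccc(-c3ccco3)cc2)[n:2][n:6]1` holds a new five-membered ring. In that ring N7 bears the benzene ring and is bonded to N2 and C8, while C3 bears the methyl group and C8 its hydrogen. Barriers from the minimum at the reactant end of the path, in electronic energy, in the gas phase, on geometries optimised at B3LYP-D3(BJ)/def2-SVP. At B3LYP-D3(BJ)/def2-SVP this step's barrier is 6.6 kcal/mol, at ωB97M-V/def2-TZVP 8.9 kcal/mol: a move by +2.3 kcal/mol. The class's own record, 31 steps computed alike: a median move of +2.3 kcal/mol, eight of ten from +2.1 kcal/mol to +2.3 kcal/mol: this step lies at the upper edge of that span. In eight of ten or more of these steps the class's median, added to the barrier at B3LYP-D3(BJ)/def2-SVP, gave the barrier at ωB97M-V/def2-TZVP to within 0.2 kcal/mol: on a next step of the class computed alike allow for that much. On this step itself 6.6 kcal/mol with the median added gives 8.9 kcal/mol, 0.0 kcal/mol from the 8.9 kcal/mol at ωB97M-V/def2-TZVP: within that allowance; taken as it is, the barrier at B3LYP-D3(BJ)/def2-SVP misses that at ωB97M-V/def2-TZVP by 2.3 kcal/mol; this step is one of the 31 steps counted.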